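`C[C@H](OC[CH3:8])[CH:4]=[O:7]`

An aldehyde carbon, C4, sits right beside a stereocentre that carries a methyl group and the oxygen of an ethoxy group, in `C[C@H](OC[CH3:8])[CH:4]=[O:7]>>C[C@@H]1OC[CH2:8][C@H:4]1[OH:7]`. A class means here the same pattern of bonds that form, break or change their order, between the same elements; its members are steps of two public data sets, computed anew.

C4 is the carbonyl carbon: it holds O7 by a double bond, and it also carries its own hydrogen and the stereocentre. O7 has no other neighbour. C8 is the methyl end of the ethoxy group, and H8 is one of its three hydrogens. C8 is joined to a methylene carbon, and that carbon is joined to the ether oxygen. Going through the molecule, three atoms lie between C8 and C4: the methylene carbon, the ether oxygen and the stereocentre. The step has a single molecule on each side, with no reagent and no formal charge drawn.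

Two bonds form and one breaks, all in the same step. C8-H8 breaks, so the hydrogen leaves the methyl end of the ethoxy group. O7-H8 forms, which puts that hydrogen on the carbonyl oxygen. C8-C4 forms, which joins the far end of the ethoxy group to the aldehyde carbon. C4-O7 drops to a single bond. At the saddle point the reacting atoms form a ring of four atoms.

What is new in `C[C@@H]1OC[CH2:8][C@H:4]1[OH:7]` is a five-membered ring containing the ether oxygen, with a hydroxyl group on C4, which is now a second stereocentre. The methyl group stays on the original stereocentre.

Counted from the minimum at the reactant end of the path: electronic energies, gas phase, geometries from B3LYP-D3(BJ)/def2-SVP throughout. At M06-2X/def2-TZVP this step's barrier is 75.4 kcal/mol, at ωB97M-V/def2-TZVP 75.6 kcal/mol: a move by +0.2 kcal/mol. Over 95 steps of the class, computed alike, that change has a median of -0.4 kcal/mol; its middle eight tenths run from -1.8 kcal/mol to +0.6 kcal/mol: this step lies inside that span. A small median move, -0.4 kcal/mol: what counts on a next step of this class computed alike is the allowance, 1.4 kcal/mol around the barrier at M06-2X/def2-TZVP with the median added: it held in eight of ten or more of these steps. For this step too the sum came within the allowance: 75.0 kcal/mol, 0.6 kcal/mol from its barrier at ωB97M-V/def2-TZVP; without the median added the miss is 0.2 kcal/mol; this step is one of the 95 steps counted.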